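Let us begin with what sits on the reacting atoms in `CCC[N-:1]/[N+:5](C)=[N:8]/C.FC(F)(F)[C:3]#[CH:7]>>CCC[N:1]1[N:5](C)[N:8](C)[C:3](C(F)(F)F)=[CH:7]1`. N1 carries the negative charge and the propyl group. Its neighbour N5 carries the positive charge and a methyl group, and N8 on the far side of N5 carries another methyl group. On the alkyne, C3 bears the trifluoromethyl group and C7 bears the hydrogen. On the right of the arrow, N1 is joined to C7 and N8 is joined to C3, so a ring of five atoms has closed. As drawn, from left to right, this step is a 1,3-dipolar cycloaddition of an azimine to an alkyne.

The forecaster reasoned that the trifluoromethyl group would lower the empty orbital of the alkyne. It reasoned that a high-lying filled orbital on the anionic N1 should meet that empty orbital well. The forecaster expected this match to make the barrier low. It thought that losing the delocalisation of the dipole and bending the linear alkyne would cost little. The forecaster expected a strongly downhill step overall. It reasoned that two new nitrogen-carbon sigma bonds would replace one pi bond of the alkyne and the weak pi system of the azimine. The forecaster thought that lone-pair repulsion along the three adjacent nitrogens would temper the release of energy.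

Now we want a number on the board for the climb, and first a convention: unless something else is named, an energy here is an electronic energy at ωB97M-V/def2-TZVP on geometries from B3LYP-D3(BJ)/def2-SVP in the gas phase, and a barrier is counted from the separated molecules. The calculation gives a barrier in electronic energy above the separated molecules at ωB97M-V/def2-TZVP//B3LYP-D3(BJ)/def2-SVP in the gas phase that comes to 12.0 kcal/mol. The blind forecast of 12.0 kcal/mol for the barrier in electronic energy above the separated molecules at ωB97M-V/def2-TZVP//B3LYP-D3(BJ)/def2-SVP in the gas phase was exactly right, which counts as a hit.

Next we ask where the count starts. We can also start at the reactant end of the path, and there we have a barrier in electronic energy above the complex of the two partners at ωB97M-V/def2-TZVP//B3LYP-D3(BJ)/def2-SVP in the gas phase that comes to 14.0 kcal/mol. Now the distance between the two starting points: counted from the complex of the two partners the barrier in electronic energy at B3LYP-D3(BJ)/def2-SVP in the gas phase is 5.2 kcal/mol higher than counted from the separated molecules. Keep basis-set superposition in mind: with a double-zeta basis, partners that sit close use each other's basis functions, so the complex and the saddle point both come out a few kcal/mol too low relative to the separated molecules.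

We turn to the level of theory and keep the geometries as they stand. With the saddle point and the minima on both sides kept as optimised at B3LYP-D3(BJ)/def2-SVP, the barrier in electronic energy above the separated molecules in the gas phase comes to 7.0 kcal/mol at B3LYP-D3(BJ)/def2-SVP, 9.2 kcal/mol at M06-2X/6-311+G(d,p), 10.6 kcal/mol at PBE0-D3(BJ)/def2-TZVP, 12.0 kcal/mol at ωB97X-D/6-311+G(d,p) and 12.0 kcal/mol at ωB97M-V/def2-TZVP. We write the shifts beside these values, one at a time. Going from B3LYP-D3(BJ)/def2-SVP to M06-2X/6-311+G(d,p)//B3LYP-D3(BJ)/def2-SVP, in electronic energy in the gas phase, raises the barrier, counted from the separated molecules, by 2.2 kcal/mol. Then, going from B3LYP-D3(BJ)/def2-SVP to PBE0-D3(BJ)/def2-TZVP//B3LYP-D3(BJ)/def2-SVP, in electronic energy in the gas phase, raises the barrier, counted from the separated molecules, by 3.6 kcal/mol. The third entry on the board: going from B3LYP-D3(BJ)/def2-SVP to ωB97X-D/6-311+G(d,p)//B3LYP-D3(BJ)/def2-SVP, in electronic energy in the gas phase, raises the barrier, counted from the separated molecules, by 5.0 kcal/mol.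

That leaves where the step leads. We find a reaction energy of -49.1 kcal/mol in electronic energy between the minima at the two ends of the path at B3LYP-D3(BJ)/def2-SVP in the gas phase. The calculation adds a reaction energy of -50.6 kcal/mol in electronic energy between the minima at the two ends of the path at ωB97M-V/def2-TZVP//B3LYP-D3(BJ)/def2-SVP in the gas phase. The step has a reaction energy of -60.2 kcal/mol in electronic energy between the separate, relaxed molecules of the two sides at ωB97M-V/def2-TZVP//B3LYP-D3(BJ)/def2-SVP in the gas phase. The blind forecast of -48.0 kcal/mol for the reaction energy in electronic energy between the separate, relaxed molecules of the two sides at ωB97M-V/def2-TZVP//B3LYP-D3(BJ)/def2-SVP in the gas phase was 12.2 kcal/mol too high.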